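`CC[N+:3](=[CH2:6])[O-:4].C[C:8](C)=[CH:2]OC(F)(F)F`

Five atoms make up the ring in which the bonds change: C6, N3 and O4 from one molecule, C8 and C2 from the other. The reaction as drawn is `CC[N+:3](=[CH2:6])[O-:4].C[C:8](C)=[CH:2]OC(F)(F)F>>CC[N:3]1[CH2:6][C:8](C)(C)[C@H:2](OC(F)(F)F)[O:4]1`. As drawn, from left to right, this step is a 1,3-dipolar cycloaddition of a nitrone to an alkene. The nitrone is `[CH2:6]=[N+:3]([O-:4])CC`: N3 carries the ethyl group and a formal positive charge, O4 carries a formal negative charge, and C6 is a methylene end joined to N3 by a double bond. The alkene is `C[C:8](C)=[CH:2]OC(F)(F)F`: C8 bears two methyl groups, and C2 bears one hydrogen and the trifluoromethoxy group, joined through its oxygen. Two bonds form, C6-C8 and O4-C2. C6-N3 drops to a single bond, and C8-C2 drops to a single bond. The product is `CC[N:3]1[CH2:6][C:8](C)(C)[C@H:2](OC(F)(F)F)[O:4]1`, a five-membered ring of one nitrogen, one oxygen and three carbons. Going round that ring, N3 is bonded to C6, C6 to C8, C8 to C2, C2 to O4 and O4 back to N3. The ethyl group stays on N3, the two methyl groups stay on C8, and the trifluoromethoxy group stays on C2, which is a stereocentre as drawn.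

The pairs of atoms to watch along the path are C6 with C8 and O4 with C2. Unless the sentence names something else, read every energy as electronic energy at B3LYP-D3(BJ)/def2-SVP in the gas phase and every barrier as measured from the complex of the two partners. The charges are IAO charges and the bond orders are of Wiberg's kind, in the IAO basis. In the calculation, 2% into the stretch of the path in which the bonds change, the electronic energy at B3LYP-D3(BJ)/def2-SVP in the gas phase stands at 6.6 kcal/mol above the complex of the two partners; C6-C8 is 2.67 Å long (bond order 0.06), O4-C2 is 2.47 Å long (0.07). Where does the transition state lie? On the computed path, the transition state lies at 43% of the stretch of the path in which the bonds change. How high does that point stand above the complex of the two partners? In the computed profile, the saddle point has a barrier of 16.8 kcal/mol in electronic energy above the complex of the two partners at B3LYP-D3(BJ)/def2-SVP in the gas phase. Beside it stands a barrier of 20.8 kcal/mol in electronic energy above the complex of the two partners at ωB97M-V/def2-TZVP//B3LYP-D3(BJ)/def2-SVP in the gas phase. How far have the two forming bonds come at the transition state? The two forming bonds have made 37% of their change in bond order at the transition state, on average: by that measure (under 40% early, over 60% late) it is early; where it lies on the way, in per cent of the stretch, is another measure. The path runs in one stage. The transition state is endo, with the trifluoromethoxy group as the reference group. The bonds C6-C8 and O4-C2 come up again on the product side of the transition state. By the calculation, 97% into the stretch of the path in which the bonds change, the electronic energy at B3LYP-D3(BJ)/def2-SVP in the gas phase stands at 19.7 kcal/mol below the complex of the two partners; C6-C8 is 1.60 Å long (bond order 0.94), O4-C2 is 1.50 Å long (0.93). The path goes on beyond the point at 97% of that stretch: the energy there is still 8.9 kcal/mol above the minimum at the product end of the path. The calculation gives a -28.6 kcal/mol reaction energy in electronic energy between the minima at the two ends of the path at B3LYP-D3(BJ)/def2-SVP in the gas phase.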